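As drawn in `C1N(C)CC[N:5](C1)[CH2:1][C@@H]([C@]12C(C[C@H](C1(C)C)CC2)=O)O.c1c2c(C([N:3](C2=O)[O:9])=O)ccc1>>C1[N:5]([CH:1][C@H](O)[C@@]23CC[C@@H](C2(C)C)CC3=O)CCN(C1)C.c12ccccc2C([N:3](C1=O)[OH:9])=O`, C1 is a methylene carbon that bears H1 and stands between the ring nitrogen N5 and a carbon carrying a hydroxyl group. N5 belongs to a six-membered ring whose second nitrogen carries a methyl group. On the other side, O9 sits on the imide nitrogen N3, and N3 is flanked by two carbonyl groups.

In kind, the step is a hydrogen atom transfer to the phthalimide N-oxyl radical.

H1-O9 forms and C1-H1 breaks. In the products C1 has lost H1 and O9 bears it.

The forecaster saw the structures, the bonds that change, the method and the questions, and no number. The forecaster reasoned that the lone pair on N5 would weaken C1-H1 by overlap with the developing half-filled orbital on C1. It expected electron density to shift from the amine side toward the oxyl at the transition state. The forecaster argued that this polar character should lower the barrier beyond what the thermochemistry alone would suggest. It expected a mild inductive pull from the neighbouring hydroxyl to offset this help slightly. The forecaster pictured the hydrogen close to the centre between C1 and O9, with a slight lean toward the product side. It reasoned that C1-H1 should stretch from its usual length. It assumed that H1-O9 would have the shorter natural length of the pair and so the shorter distance.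

Now the geometry of the transition state. For the breaking bond, the optimised structures have C1-H1 of length 1.10 Å at the path's start and a C1-H1 distance of 1.19 Å at the transition state. The forecast of 1.29 Å for C1-H1 ended up 0.10 Å too long. The forming bond shows an H1-O9 separation of 1.56 Å at the transition state and an H1-O9 distance of 0.99 Å at the product end of the path. The blind guess of 1.22 Å for H1-O9 at the saddle was 0.34 Å too short.

The distances beside the transferred hydrogen differ between the pictures too. N5-C1 has an N5-C1 length of 1.46 Å in the path's first minimum, an N5-C1 distance of 1.40 Å in the transition structure and an N5-C1 distance of 1.39 Å at the path's product end. For N3-O9 the computation gives an N3-O9 length of 1.25 Å in the path's first minimum, an N3-O9 distance of 1.31 Å in the transition structure and an N3-O9 distance of 1.36 Å at the path's product end.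

The remaining questions concern energy.

The zero is the complex of the two partners, with gas-phase electronic energy.

OrbMol v2 (a neural network potential) gave energies and geometries. The potential imitates ωB97M-V/def2-TZVPD. Every electronic energy carries a correction from a small network trained on like steps at the potential's target DFT level.

In the calculation, the transfer of H1 from C1 to O9 has a barrier that comes to 13.6 kcal/mol. The blind forecast of 9.0 kcal/mol for the barrier ended up 4.6 kcal/mol too low. For the step as a whole, the computed balance is a reaction energy that comes to -1.4 kcal/mol between the minima at either end, the products lying together as one complex. The barrier starts from one arrangement and conformer of the partners, and a lower one may exist. Zero-point energy is missing from the electronic energies, while a hydrogen moves in this step. A hydrogen bond that is not drawn joins the former H1 to N5 at the end. The drawing leaves out a hydrogen bond from a hydroxyl hydrogen of the substrate that stays on its atom to N5, present at the start.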